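Here is the step as it stands on the board: `[NH:5]=[NH:7].CCC[CH:8]=[O:9]>>CCC[CH2:8][OH:9].[N:5]#[N:7]`. The forecaster thought at once of the dinitrogen on the right and expected a strongly exothermic step. The forecaster reasoned that such a driving force would pull the transition state toward the reactant side.

Let us read the drawing with that thought in mind. H5 sits on N5 and H7 sits on N7, and N5 and N7 are joined by a double bond. On the other side, C8 carries a propyl chain and a double bond to O9. Two bonds form, H5-C8 and H7-O9. Two bonds break, H5-N5 and N7-H7. Between the two sides of the drawing, N5-N7 rises to a triple bond and C8-O9 drops to a single bond. As drawn, from left to right, this step is a transfer of two hydrogens from cis-diimide to a carbonyl group. Partner A is `[NH:5]=[NH:7]`, which bears H5, H7, N5 and N7, and partner B is `CCC[CH:8]=[O:9]`, which bears C8 and O9.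

The carbonyl group has two different ends, a carbon and an oxygen. The forecaster reasoned that the carbonyl is polarized and that the two transfers should differ. The forecaster pictured H7 moving to O9 as a proton-like transfer onto a basic, electron-rich atom. It reasoned that this motion would be easy and need not be advanced at the saddle point. The forecaster pictured H5 moving to the electrophilic carbon C8 as a hydride-like transfer. It expected that transfer to be the harder part. The forecaster concluded that H5-N5 should be stretched considerably more than N7-H7. The forecaster argued that the bonds must reorganize at once, and that a reluctant hydride-like component should add to the intrinsic barrier. It guessed a length for each of the two breaking bonds and a height for the barrier. The forecaster judged that the strong exothermicity and the expected barrier would leave the transition state central.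

With those guesses on the board, we turn to the calculation. It locates a transition state with a single imaginary frequency of 623i cm-1. How stretched are the two breaking bonds? On one nitrogen we read H5-N5 measuring 1.07 Å at the reactant end of the path, then H5-N5 measuring 1.16 Å at the transition state. The forecast of 1.30 Å for H5-N5 was 0.14 Å too long. On the other nitrogen we read N7-H7 measuring 1.06 Å at the reactant end of the path, then N7-H7 measuring 1.13 Å at the transition state. The forecast of 1.20 Å for N7-H7 was 0.07 Å too long, which counts as a hit.

Now we look across to the carbonyl group, where the hydrogens are arriving. There we find H5-C8 measuring 1.60 Å and H7-O9 measuring 1.43 Å. Beside these we write H5-C8 measuring 1.11 Å at the product end of the path and H7-O9 measuring 0.97 Å. What does the motion across the barrier consist of? On the carbonyl side, of the stretching of the four forming and breaking bonds in the imaginary mode, H5-C8 makes up 38%, and of the stretching of the four forming and breaking bonds in the imaginary mode, H7-O9 makes up 35%. On the nitrogen side, of the stretching of the four forming and breaking bonds in the imaginary mode, H5-N5 makes up 15%, and of the stretching of the four forming and breaking bonds in the imaginary mode, N7-H7 makes up 12%.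

Next we count bonds by their order, and by bond order is meant the Wiberg bond order in the IAO basis, by charge the IAO charge, at B3LYP-D3(BJ)/def2-SVP. The bond order of H5-N5 at the transition state, 0.69, and that of N7-H7, 0.66, are about the same. The bond order of H5-C8 at the transition state, 0.22, and that of H7-O9, 0.24, are about the same. The two bonds between heavy atoms stand at a bond order of 2.20 for N5-N7 at the transition state and a bond order of 1.53 for C8-O9. Following the path from end to end, we note that along the path N7-H7 and H5-N5 change together, and that along the path H7-O9 and H5-C8 change together. Along the path the bonds change in one stage. On average the four forming and breaking bonds stand at 21% of their change in bond order at the transition state, and H5-C8, H7-O9, H5-N5 and N7-H7 are about equally far along at the transition state. The blind forecast that the transition state would be central does not hold: the saddle point is early.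

How does the electron density move between the two molecules? We begin with the orbitals of the separate partners. The gap from the HOMO of partner A to the LUMO of partner B at B3LYP-D3(BJ)/def2-SVP, 5.8 eV, is larger than the gap from the HOMO of partner B to the LUMO of partner A at B3LYP-D3(BJ)/def2-SVP, 5.4 eV. For the charges themselves, partner A has given up 0.16 e of charge at the transition state, and partner B has taken up 0.16 e of charge at the transition state.

We come now to the energies. Unless something else is named, an energy here is an electronic energy at ωB97M-V/def2-TZVP on geometries from B3LYP-D3(BJ)/def2-SVP in the gas phase, and a barrier is counted from the separated molecules. For the whole step the calculation gives a -68.4 kcal/mol reaction energy in electronic energy between the separate, relaxed molecules of the two sides at ωB97M-V/def2-TZVP//B3LYP-D3(BJ)/def2-SVP in the gas phase. Shape has its price, and on the nitrogen side it comes as 8.2 kcal/mol of electronic energy to distort partner A into its transition-state shape at B3LYP-D3(BJ)/def2-SVP in the gas phase. On the carbonyl side we write 6.9 kcal/mol of electronic energy to distort partner B into its transition-state shape at B3LYP-D3(BJ)/def2-SVP in the gas phase. Opposite these entries on the board stands an electronic interaction energy of -20.3 kcal/mol between the two distorted partners at the transition state at B3LYP-D3(BJ)/def2-SVP in the gas phase. How high is the climb from the separated molecules? We arrive at a barrier in electronic energy above the separated molecules at ωB97M-V/def2-TZVP//B3LYP-D3(BJ)/def2-SVP in the gas phase that comes to 4.0 kcal/mol. The blind forecast of 28.0 kcal/mol for the barrier in electronic energy above the separated molecules at ωB97M-V/def2-TZVP//B3LYP-D3(BJ)/def2-SVP in the gas phase was 24.0 kcal/mol too high.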